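`N#C[C:5]1=[C:2](C#N)[C@@H:9]2[CH2:6][CH2:1][C@H:3]1[CH:8]=[C:10]2c1ccc(F)cc1`

C9-C6 and C3-C1 have to break and C1-C6 has to rise to a double bond, as this drawing shows: `N#C[C:5]1=[C:2](C#N)[C@@H:9]2[CH2:6][CH2:1][C@H:3]1[CH:8]=[C:10]2c1ccc(F)cc1>>N#C[c:5]1[c:2](C#N)[cH:9][c:10](-c2ccc(F)cc2)[cH:8][cH:3]1.[CH2:6]=[CH2:1]`. As drawn, from left to right, this step is a retro-Diels-Alder loss of an alkene from a bicyclooctadiene to an arene.

On the left stands one bicyclic molecule, `N#C[C:2]1=[C:5](C#N)[C@@H:3]2[CH:8]=[C:10](c3ccc(F)cc3)[C@H:9]1[CH2:6][CH2:1]2`, with C9 and C3 as its bridgeheads. Three bridges run between them: C2 and C5, joined by a double bond; C10 and C8, joined by a double bond; and the two methylene carbons C6 and C1. C5 and C2 each carry a cyano group, and C10 carries a para-fluorophenyl group. C9 and C3 are the two stereocentres of the reactant, and each carries one hydrogen; the products have no stereocentre.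

On the right stand two molecules. One is ethene, `[CH2:6]=[CH2:1]`, made of C6 and C1, each a methylene end. The other is `N#C[c:5]1[cH:3][cH:8][c:10](-c2ccc(F)cc2)[cH:9][c:2]1C#N`, a benzene ring built from C5, C2, C9, C10, C8 and C3, with its two cyano groups on neighbouring carbons and the para-fluorophenyl group on C10, straight across the ring from C5. No bond joins two atoms that were unbonded on the left. C9-C2, C9-C10, C5-C3 and C3-C8, single bonds in the bicycle, gain double-bond character as bonds of the arene. C2-C5 and C8-C10, the double bonds between the bridgeheads, become ring bonds of the arene as well.

Energies, geometries and harmonic frequencies alike come from B3LYP-D3(BJ)/def2-SVP, gas phase; both reaction energies are taken between the separate, relaxed molecules of the two sides, the reactant side's energy being taken off the product side's; the class is one in which one molecule becomes two; each species counts as an ideal gas at 1 atm, 298.15 K. The electronic reaction energy of this step, 4.4 kcal/mol, becomes -12.2 kcal/mol in free energy: the correction amounts to -16.6 kcal/mol. The entropy term alone comes to -13.2 kcal/mol: two molecules move and turn freely where one did, and what was vibration is now free motion; beside the entropy term stands -3.4 kcal/mol of zero-point energy and thermal enthalpy. Class aside, over 8,144 computed steps in which one molecule becomes two, none larger than 24 non-hydrogen atoms, the middle one of the corrections is -15.1 kcal/mol; four in five stay between -17.1 kcal/mol and -13.3 kcal/mol; where no class is known, take 15.1 kcal/mol off the electronic reaction energy and keep a margin of 2.0 kcal/mol. That margin comes from the steps counted, most of which lose a small molecule, and does not hold for every class: many steps that split a molecule take off about 18 kcal/mol. Narrowed to this class (149 counted steps) the median correction is -16.5 kcal/mol and four in five fall between -17.0 kcal/mol and -15.8 kcal/mol; the step told here stands inside that range. With the class known, take 16.5 kcal/mol off a further step's electronic reaction energy to get the one in free energy, with a margin of 0.7 kcal/mol, as far as that range reaches from the median; what the margin covers is the correction's spread, not the error of a reaction energy. For this step the coarser estimate is -10.7 kcal/mol, the computed value -12.2 kcal/mol: 1.5 kcal/mol away, inside the coarser rule's margin of 2.0 kcal/mol. By the class's rule the estimate is 4.4 kcal/mol less 16.5 kcal/mol, or -12.1 kcal/mol: a gap of 0.1 kcal/mol to the computed -12.2 kcal/mol, inside that rule's margin of 0.7 kcal/mol; the nearer estimate is the class's.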